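Three bonds are at stake in `COC[C:1]1([C:4](=[O:9])[N-:5][Br:8])CCC1>>COC[C:1]1([N:5]=[C:4]=[O:9])CCC1.[Br-:8]`: C1-N5 forms, while C1-C4 and N5-Br8 break. As drawn, from left to right, this step is a Hofmann rearrangement of an N-haloamide anion to an isocyanate and a halide ion.

The reactant contains a four-membered carbon ring. One member of that ring, C1, also bears the methoxymethyl group and the carbonyl carbon C4, and it carries no hydrogen. As drawn, C1 has to pass from C4 to the neighbouring N5, which holds the formal negative charge and the bromine atom Br8. On the product side, C4-N5 rises to a double bond and bromine stands alone as bromide. What remains open can be put as three questions. Does bromide depart before C1 reaches N5, or do all three changes share a single saddle point? How far has each bond come at that point? Which atom takes up the negative charge?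

Along the path the bonds change in one stage, and the saddle point has a single imaginary frequency of 438i cm-1. The optimised structure there shows 2.14 Å for C1-N5 and 1.75 Å for C1-C4 and 2.57 Å for N5-Br8 at the transition state. At the start of the path, the two breaking bonds have a C1-C4 distance of 1.54 Å at the reactant end of the path and an N5-Br8 distance of 1.96 Å. The new bond ends with a C1-N5 distance of 1.44 Å at the product end of the path.

To gauge the progress of each bond, note that charges are IAO charges and bond orders are Wiberg bond orders in the IAO basis, at B3LYP-D3(BJ)/ma-def2-SVP (with p functions on hydrogen). N5-Br8 stands at 66% of its change in bond order at the transition state, C1-C4 stands at 41% of its change in bond order and C1-N5 stands at 23% of its change in bond order. Along the path N5-Br8 changes before C1-N5, and along the path C1-C4 changes before C1-N5. On average the three forming and breaking bonds stand at 43% of their change in bond order at the transition state, and the saddle point is central. The two bonds from C4 to its heteroatoms appear as C4-N5 with a bond order of 1.77 at the transition state and C4-O9 with a bond order of 1.57.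

Now the negative charge. The bromine atom carries -0.11 e on Br8 at the reactant end of the path, against -0.71 e on Br8 at the transition state. The nitrogen atom carries -0.57 e on N5 at the reactant end of the path, against -0.36 e on N5 at the transition state.

How high is this saddle point? For the energies, here the level is ωB97M-V/def2-TZVP//B3LYP-D3(BJ)/ma-def2-SVP (with p functions on hydrogen) in a conductor-like polarizable continuum model of water, energies are told in free energy (low modes after Grimme, 1 atm) and a barrier is measured from the minimum at the reactant end of the path, save where something else is named; the geometries were optimised in that medium too. The calculation gives a barrier of 16.7 kcal/mol at ωB97M-V/def2-TZVP//B3LYP-D3(BJ)/ma-def2-SVP (with p functions on hydrogen) in a conductor-like polarizable continuum model of water, in free energy (low modes after Grimme, 1 atm), above the minimum at the reactant end of the path. Beyond the saddle point, the computed path arrives at a reaction energy of -43.1 kcal/mol at ωB97M-V/def2-TZVP//B3LYP-D3(BJ)/ma-def2-SVP (with p functions on hydrogen) in a conductor-like polarizable continuum model of water, in free energy (low modes after Grimme, 1 atm), between the minima at the two ends of the path.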